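In `C[C@H:9]1[O:8][C@H:6]1C#N>>C[C-:9]=[O+:8][CH2:6]C#N`, the bond C6-H9 has to be made, and the bonds C9-H9 and C9-C6 have to be broken. This step is classed by the bonds that change in it: a carbon-hydrogen bond forms, a carbon-carbon bond breaks, a carbon-hydrogen bond breaks and a carbon-oxygen single bond becomes a double bond; the other members are steps that start from one molecule, taken from two public data sets and computed anew, that share this pattern. In the steps of one class the same bonds change and the same ones share an atom; the members have at most 10 non-hydrogen atoms. The reactant `C[C@H:9]1[O:8][C@H:6]1C#N` is an epoxide, a three-membered ring of C9, O8 and C6. C9 bears a methyl group and H9, and C6 bears a cyano group and one unnamed hydrogen. The drawing fixes the configuration at both ring carbons. The hydrogen H9 changes its partner, from C9 in the reactant to C6 in the product. The loss of C9-C6 opens the ring, and the product `C[C-:9]=[O+:8][CH2:6]C#N` is an open chain in which O8 bridges C9 and C6. The two species are isomers, neutral overall. New in the product is the double bond between C9 and O8: C9-O8 rises to a double bond, drawn with a formal positive charge on O8 and a formal negative charge on C9. C9 now bears the methyl group and no hydrogen. C6 is now a methylene carbon that bears the former H9, the unnamed hydrogen and the cyano group, and neither C9 nor C6 is a stereocentre in the drawn product. Measured from the minimum at the reactant end of the path, the two barriers share one level, B3LYP-D3(BJ)/def2-SVP in the gas phase, which also gave geometries and harmonic frequencies; in this class one molecule passes through the saddle point. A barrier with zero-point energy is the electronic barrier plus the change in the energy that vibrations retain at absolute zero. With zero-point energy the barrier of this step reads 75.9 kcal/mol, in electronic energy 80.3 kcal/mol: they differ by the correction, -4.4 kcal/mol. Over 199 counted steps of the class: a median correction of -4.3 kcal/mol, -5.3 kcal/mol to -3.2 kcal/mol for four in five; this step's correction lies inside that range. Taking 4.3 kcal/mol off the electronic barrier of each of these steps gave the one with zero-point energy to within 1.1 kcal/mol in at least four cases in five: the margin to keep. Checked on this step itself: 76.0 kcal/mol from the rule, 75.9 kcal/mol from the calculation, a distance of 0.1 kcal/mol, inside the margin.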